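How far has the new carbon-carbon bond come when this open chain reaches its transition state? Let us put the reaction on the board: `C/[CH:2]=[CH:7]/[CH-:1][N+:8]#[C:6]c1ccc(Br)cc1>>C[C@@H:2]1[CH:7]=[CH:1][N:8]=[C:6]1c1ccc(Br)cc1`. As drawn, from left to right, this step is a 1,5-electrocyclisation of a C-vinyl nitrile ylide. We walk along the chain. C2 carries the methyl group and is double-bonded to C7. C7 is joined to C1, which bears the formal negative charge. C1 is joined to N8, which bears the formal positive charge. N8 is triple-bonded to C6, and C6 carries the bromophenyl ring. The chain ends are C2 and C6, and one bond must form between them: C6-C2. The product holds a ring of five atoms. In the drawing, C7-C2 drops to a single bond, C1-C7 rises to a double bond and N8-C6 drops to a double bond.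

Before we look at the bonds, a word on our measures: charges are IAO charges and bond orders are Wiberg bond orders in the IAO basis, at B3LYP-D3(BJ)/def2-SVP. How long is the forming bond at the transition state? The optimised structure has C6-C2 at 2.44 Å at the transition state, and the path closes with C6-C2 at 1.52 Å at the product end of the path. What does its bond order say? We find C6-C2 with a bond order of 0.31 at the transition state, and C6-C2 stands at 25% of its change in bond order. And the bonds along the chain? They stand with C1-C7 with a bond order of 1.35, C7-C2 with a bond order of 1.54 and C1-N8 with a bond order of 1.41. The transition state is early.

What happens to the charges on the two carbons that are closing the ring? At the aryl-bearing end we read C6 with a charge of -0.07 e at the reactant end of the path and C6 with a charge of 0.00 e at the transition state. At the methyl-bearing end we read C2 with a charge of -0.13 e at the reactant end of the path and C2 with a charge of -0.14 e at the transition state.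

Now, how high is the climb? For the energies, unless something else is named, barriers are counted from the reactant at its lowest located minimum and given in electronic energy, in the gas phase, at B3LYP-D3(BJ)/def2-TZVP//B3LYP-D3(BJ)/def2-SVP. The calculation puts this step at a barrier of 11.4 kcal/mol above the reactant at its lowest located minimum, in electronic energy at B3LYP-D3(BJ)/def2-TZVP//B3LYP-D3(BJ)/def2-SVP in the gas phase. Does a surrounding medium shift that figure? The barrier, counted from the reactant at its lowest located minimum, moves by 0.2 kcal/mol on the way from the gas phase into the SMD (solvation model based on density) continuum model of acetonitrile, at B3LYP-D3(BJ)/def2-SVP, in electronic energy: the two values count as about the same. And where does the step end? We arrive at a -38.2 kcal/mol reaction energy between the reactant and the product, each at its lowest located minimum, in electronic energy at B3LYP-D3(BJ)/def2-TZVP//B3LYP-D3(BJ)/def2-SVP in the gas phase. On the same geometries the more reliable ωB97M-V/def2-TZVP gives this step a reaction energy of -48.5 kcal/mol.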